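Notes for later, reading the drawing. The reaction as drawn: `O=C[C@]1(c2ccccc2)C[C@H:7]2[CH:8]=[CH:6][C@@H:1]1[C:9](=O)[O:4]2>>O=[C:9]=[O:4].O=C[C@]1(c2ccccc2)C[CH:7]=[CH:8][CH:6]=[CH:1]1`. Next to C1 stands a ring carbon with no hydrogen, and that carbon carries a formyl group and a phenyl group. C7 has a methylene neighbour, and the methylene links it to the same substituted carbon. C1 and C7 each carry one hydrogen. The reactant has three stereocentres as drawn: the substituted carbon, C1 and C7. C6 and C8 are the alkene carbons, with C6 bonded to C1 and C8 bonded to C7. C9 and O4 form the other link between C1 and C7: C9 is a carbonyl carbon bonded to C1, and O4 is bonded to both C9 and C7.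

Now the change. C1-C9 breaks and C7-O4 breaks, and C9 leaves with O4 and its carbonyl oxygen as carbon dioxide, in which O4-C9 rises to a double bond. In the ring left behind, C1-C6 rises to a double bond, C6-C8 drops to a single bond, and C8-C7 rises to a double bond. The organic product is a six-membered carbon ring holding two double bonds. C1 and C7 are now alkene carbons bearing one hydrogen each, and neither is a stereocentre in the product.

30 reactions that we have computed ourselves make up a card (a summary in numbers, counted over reactions of one class) of this reaction's class: each is, as drawn, a retro-Diels-Alder loss of carbon dioxide from the bicyclic adduct of a 2-pyrone and an alkene; they all start from the adduct of 2-pyrone or methyl 2-pyrone-5-carboxylate and a 1,1-disubstituted alkene. The level is ωB97M-V/def2-TZVP//B3LYP-D3(BJ)/def2-SVP in the gas phase, the energies are electronic, and a barrier counts from the minimum at the reactant end of the path. The barriers on the card centre on a median of 38.0 kcal/mol and, for eight of ten, stay between 35.9 kcal/mol and 39.7 kcal/mol. The card's test on itself: each member is left out in turn and given the median of the others; the mean absolute error is 1.2 kcal/mol, and 80% of the estimates lie within two kcal/mol. Made without this reaction, the estimate is 37.9 kcal/mol. This reaction's own calculation finds a barrier of 38.1 kcal/mol. The range of eight in ten of the card's barriers has this one inside it. Estimate and calculation lie 0.2 kcal/mol apart, the estimate too low; on the mean the card errs by 1.2 kcal/mol, so this miss is the smaller. At the saddle point, in eight of ten of the card's reactions C1-C9 measures between 1.77 Å and 1.84 Å; the card's estimate is 1.82 Å, the calculated length 1.79 Å; in eight of ten of the card's reactions C7-O4 measures between 2.11 Å and 2.23 Å; the card's estimate is 2.16 Å, the calculated length 2.20 Å.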